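Student: How high is the barrier for `CC[S@:2](=O)C(F)F.C1CC1[C:8](=[O:9])[O:5][OH:6]>>CC[S@:2](=O)(C(F)F)=[O:6].C1CC1[C:8]([OH:9])=[O:5]`, and how far does that number differ from one level of theory to another?

Tutor: Start with the bonds on the drawing. Two bonds form, S2-O6 and H6-O9, and two break, O6-H6 and O6-O5. Atom O6 passes from the peracid to S2, which already carries one oxygen, an ethyl group and a difluoromethyl group. H6 passes from O6 to O9, within the peracid. In the carboxylic acid that remains, O5-C8 rises to a double bond and C8-O9 drops to a single bond. The step drawn here, read from left to right, is an oxidation of a sulfoxide to a sulfone by a peracid. The barrier is computed for the neutral sulfoxide and the neutral peracid in the gas phase, so it gives no rate, and this step alone does not show how a sulfoxide compares with its sulfide.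

The saddle point and the minima on both sides were optimised at B3LYP-D3(BJ)/def2-SVP, and each other level here is a single point on those geometries. Two questions are open. How high does the saddle point lie above the separated sulfoxide and peracid? And how far apart do the levels put it? What follows is electronic energy at B3LYP-D3(BJ)/def2-SVP in the gas phase, with each barrier counted from the separated molecules, wherever nothing else is named. The calculation finds a barrier that comes to 8.9 kcal/mol in electronic energy above the separated molecules at B3LYP-D3(BJ)/def2-SVP in the gas phase. The next level keeps the basis set and shows a barrier that comes to 13.2 kcal/mol in electronic energy above the separated molecules at B3LYP/def2-SVP//B3LYP-D3(BJ)/def2-SVP in the gas phase. A third level, with another functional and another basis set, brings a barrier that comes to 21.9 kcal/mol in electronic energy above the separated molecules at ωB97X-D/def2-TZVP//B3LYP-D3(BJ)/def2-SVP in the gas phase.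

Now compare the two ends of the step, the sulfoxide and peracid on one side and the sulfone and carboxylic acid on the other. The step comes with a reaction energy of -52.1 kcal/mol in electronic energy between the separate, relaxed molecules of the two sides at B3LYP-D3(BJ)/def2-SVP in the gas phase. Next stands a reaction energy of -51.2 kcal/mol in electronic energy between the separate, relaxed molecules of the two sides at B3LYP/def2-SVP//B3LYP-D3(BJ)/def2-SVP in the gas phase. The third level shows a reaction energy of -69.9 kcal/mol in electronic energy between the separate, relaxed molecules of the two sides at ωB97X-D/def2-TZVP//B3LYP-D3(BJ)/def2-SVP in the gas phase.

Finally, set each barrier against the one from the level of the geometries, in the same order of levels. Going from B3LYP-D3(BJ)/def2-SVP to B3LYP/def2-SVP//B3LYP-D3(BJ)/def2-SVP, in electronic energy in the gas phase, raises the barrier, counted from the separated molecules, by 4.3 kcal/mol. For the remaining level, going from B3LYP-D3(BJ)/def2-SVP to ωB97X-D/def2-TZVP//B3LYP-D3(BJ)/def2-SVP, in electronic energy in the gas phase, raises the barrier, counted from the separated molecules, by 13.0 kcal/mol.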